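`[CH2:3]=[N+:6]=[N-:8].C/[CH:5]=[CH:9]/[N+](=O)[O-]`

Let us start with the bonds. Two new bonds are needed: C3-C5 forms and N8-C9 forms. We have `[CH2:3]=[N+:6]=[N-:8]` on one side of the board and `C/[CH:5]=[CH:9]/[N+](=O)[O-]` on the other, and the target is `C[C@@H:5]1[CH2:3][N:6]=[N:8][C@H:9]1[N+](=O)[O-]`. In the first molecule C3 is the methylene end, N6 is the central nitrogen with the formal positive charge, and N8 is the terminal nitrogen with the formal negative charge. In the second molecule C5 carries the methyl group and C9 carries the nitro group. The C3-N6 bond drops to a single bond, and C5-C9 drops to a single bond as well. In the product N6 and N8 are drawn with a double bond between them, and the formal charges on the two nitrogens are gone. The product ring as drawn has five members, with the methyl group and the nitro group on neighbouring carbons.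

At the transition state the reacting atoms C3, N6, N8, C9 and C5 form a ring of five atoms. What is open? How long are the two new bonds at a given point of the path? Do they close at one pace or one after the other? Where on the path does the transition state lie, and how high is it?

We need two conventions on the board before any number goes up. For the bonds, bond orders are Wiberg bond orders in the IAO basis. For the energies, barriers are counted from the complex of the two partners; unless something else is named they are given in electronic energy, in the gas phase, at B3LYP-D3(BJ)/def2-SVP.

Now we walk from the reactant end. At our opening stop we look at the two gaps, methylene carbon to the methyl-bearing carbon and terminal nitrogen to the nitro-bearing carbon: 26% into the stretch of the path in which the bonds change, the electronic energy at B3LYP-D3(BJ)/def2-SVP in the gas phase stands at 11.4 kcal/mol above the complex of the two partners; C3-C5 is 2.25 Å long (bond order 0.28), N8-C9 is 2.56 Å long (0.13).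

Where is the top of the hill relative to that stop? In the calculation the transition state lies at 34% of the stretch of the path in which the bonds change. By the same count of bond changes, judged by how far the bond changes have come, the transition state is early.

How high is that top? For the path itself we write down a barrier in electronic energy above the complex of the two partners at B3LYP-D3(BJ)/def2-SVP in the gas phase that comes to 12.5 kcal/mol. A second energy evaluation on the same geometries yields a barrier in electronic energy above the complex of the two partners at ωB97M-V/def2-TZVP//B3LYP-D3(BJ)/def2-SVP in the gas phase that comes to 14.4 kcal/mol.

Next, the question of pace. As for the sequence, along the path C3-C5 changes before N8-C9. Each bond has its own midpoint on the path: C3-C5 reaches half of its change at 39% of the stretch of the path in which the bonds change, and N8-C9 reaches half of its change at 62% of that stretch. Is there a pause anywhere between them? The computed profile says that along the path the bonds change in one stage.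

What remains is the product end, where we look at the same two distances once more, now as ring bonds, and at the energy that goes with them: 100% into the stretch of the path in which the bonds change, the electronic energy at B3LYP-D3(BJ)/def2-SVP in the gas phase stands at 21.3 kcal/mol below the complex of the two partners; C3-C5 is 1.55 Å long (bond order 0.97), N8-C9 is 1.63 Å long (0.87).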